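Which bonds have to be made and which broken in `C/[N+:2]([CH2-:5])=[CH:1]/[C:4](C)=O.C[CH:7]=[CH2:3]>>C[N:2]1[CH2:5][CH2:3][C@H:7](C)[C@H:1]1[C:4](C)=O`?

As drawn, from left to right, this step is a 1,3-dipolar cycloaddition of an azomethine ylide to an alkene.

Two bonds form, C1-C7 and C5-C3, and none is drawn as breaking. C7-C3 drops to a single bond, and so does C1-N2.

What sits at the reacting atoms of the ylide? N2 bears a methyl group and a formal positive charge, and it is doubly bound to C1. C5 is a methylene end on N2 with a formal negative charge. C1 holds one hydrogen and an acetyl group, whose carbonyl carbon is C4.

What sits at the reacting atoms of the alkene? This molecule is propene: C3 is its methylene end, and C7 carries one hydrogen and a methyl group.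

What does the product look like? It is a neutral pyrrolidine, a five-membered ring of N2, C5, C3, C7 and C1, in which the neighbours C1 and C7 are both drawn as stereocentres.

Every structure stays as optimised in the gas phase; a solvent model changes the energy alone; all barriers rest on electronic energies from B3LYP-D3(BJ)/def2-SVP; as its zero a barrier has the separated molecules. This step's barrier stands at 2.7 kcal/mol in the gas phase and at 3.9 kcal/mol in a conductor-like polarizable continuum model of toluene; the shift with the change of medium is +1.2 kcal/mol. Looking at all 112 counted steps of this class, the same change of medium shifts the barrier by +1.3 kcal/mol in the median, and by +1.0 kcal/mol to +1.9 kcal/mol in eight of ten; this step is one of the counted; it lies within that span. With a further step of the class in view, its barrier in the gas phase plus 1.3 kcal/mol stands for the one in the conductor-like model of toluene, the margin being 0.6 kcal/mol, the farthest that the span runs from its median; the margin tells how well the one medium's barrier can stand in for the other's, nothing on the continuum model's accuracy. Carried out on this step, the rule gives 2.7 kcal/mol plus 1.3 kcal/mol, that is 4.0 kcal/mol; in the conductor-like model of toluene the calculation finds 3.9 kcal/mol; the gap, 0.1 kcal/mol, lies inside the margin; the barrier in the gas phase, left as it is, lies 1.2 kcal/mol from the value computed in the conductor-like model of toluene.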